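Before any number is believed, look at what is drawn. In `C/[N:6]=[C:7](N)/[C:3](O)=[CH:4]\C` the imine nitrogen N6 bears a methyl group, C7 bears an amino group, C3 bears a hydroxyl group, and C4 carries a hydrogen and a methyl group. The four atoms stand in a chain: N6 doubly bonded to C7, C7 singly bonded to C3, C3 doubly bonded to C4. The product `C[N:6]1[C:7](N)=[C:3](O)[C@@H:4]1C` holds the same substituents on the same atoms.

What has to happen to get from one drawing to the other? C4-N6 forms, and so the chain closes on itself. C3-C4 drops to a single bond. C7-C3 rises to a double bond. C7-N6 drops to a single bond. At the saddle point the reacting atoms form a ring of four atoms. C4 becomes a stereocentre in the product.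

How high is the barrier for such a closure? That question has no meaning until the convention is fixed. Throughout, energies are given in electronic energy at B3LYP-D3(BJ)/def2-SVP in the gas phase, unless something else is named, and a barrier is counted from the minimum at the reactant end of the path. The saddle point and the minima on both sides of it were optimised at B3LYP-D3(BJ)/def2-SVP, and every other level named below is a single point on those structures.

For the closure of the chain the calculation finds a barrier in electronic energy above the minimum at the reactant end of the path at B3LYP-D3(BJ)/def2-SVP in the gas phase that comes to 54.6 kcal/mol. Where does the product end of the path lie? The same treatment yields a reaction energy of 28.2 kcal/mol in electronic energy between the minima at the two ends of the path at B3LYP-D3(BJ)/def2-SVP in the gas phase.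

A sceptic now asks how much of this number belongs to the molecule and how much to the chosen level. What does the dispersion term contribute? Leaving it out gives a barrier in electronic energy above the minimum at the reactant end of the path at B3LYP/def2-SVP//B3LYP-D3(BJ)/def2-SVP in the gas phase that comes to 55.0 kcal/mol, with a reaction energy of 28.3 kcal/mol in electronic energy between the minima at the two ends of the path at B3LYP/def2-SVP//B3LYP-D3(BJ)/def2-SVP in the gas phase. On the term itself, at B3LYP-D3(BJ)/def2-SVP, in electronic energy, the D3(BJ) dispersion term moves the barrier, counted from the minimum at the reactant end of the path, by 0.5 kcal/mol, which counts as about the same.

What does the remaining level say of the same structures? There the closure shows a barrier in electronic energy above the minimum at the reactant end of the path at M06-2X/def2-TZVP//B3LYP-D3(BJ)/def2-SVP in the gas phase that comes to 56.4 kcal/mol, and the product end comes with a reaction energy of 25.9 kcal/mol in electronic energy between the minima at the two ends of the path at M06-2X/def2-TZVP//B3LYP-D3(BJ)/def2-SVP in the gas phase. Which way does the barrier differ from the starting value, and by how much? For this saddle point, in electronic energy in the gas phase, the change from B3LYP-D3(BJ)/def2-SVP to M06-2X/def2-TZVP//B3LYP-D3(BJ)/def2-SVP raises the barrier, counted from the minimum at the reactant end of the path, by 1.9 kcal/mol.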